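`COC(=O)[CH-:5][N+:9](=O)[O-].C/[CH:6]=[CH:7]/[N+:4](=O)[O-]`

Let us start at the board with the two carbons that will meet. C5 carries a nitro group through N9, an ester group and one hydrogen, and it bears the formal negative charge of the anion. C6 carries a methyl group and is double-bonded to C7. C7 holds the second nitro group, through N4. The step as drawn: `COC(=O)[CH-:5][N+:9](=O)[O-].C/[CH:6]=[CH:7]/[N+:4](=O)[O-]>>COC(=O)[C@@H:5]([N+:9](=O)[O-])[C@@H:6](C)[CH:7]=[N+:4]([O-])[O-]`. The step drawn here, read from left to right, is a conjugate addition to a nitroalkene. One new bond, C5-C6, forms, C6-C7 drops to a single bond, C7-N4 gains double-bond character, and the double bond from N4 to oxygen drops to a single bond.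

What can we say from the structures alone? The forecaster reasoned that the charge on C5 would be shared between the nitro group and the ester carbonyl. It thought this sharing would make C5 a reluctant attacker. The forecaster expected the nitroalkene to be a strongly reactive acceptor. The methyl group on C6 and the two groups on C5 were expected to work against the approach. For the overall energy, the forecaster reasoned that gaining a carbon-carbon single bond for the pi bond of the alkene should pay. It expected the charge to move from a position stabilized by two groups to one stabilized by a single group. That move was expected to give back much of the gain. It concluded that the addition would release energy on balance.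

Now we need a convention for the numbers: barriers are counted from the separated molecules; unless something else is named they are given in electronic energy, in a conductor-like polarizable continuum model of dimethyl sulfoxide, at ωB97M-V/def2-TZVP//B3LYP-D3(BJ)/ma-def2-SVP (with p functions on hydrogen); the geometries were optimised in that medium too. The calculation finds a 4.7 kcal/mol barrier in electronic energy above the separated molecules at ωB97M-V/def2-TZVP//B3LYP-D3(BJ)/ma-def2-SVP (with p functions on hydrogen) in a conductor-like polarizable continuum model of dimethyl sulfoxide. On that barrier, the blind forecast of 13.0 kcal/mol for the barrier in electronic energy above the separated molecules at ωB97M-V/def2-TZVP//B3LYP-D3(BJ)/ma-def2-SVP (with p functions on hydrogen) in a conductor-like polarizable continuum model of dimethyl sulfoxide came out 8.3 kcal/mol too high.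

Let us walk through the kinds of energy, one rung at a time. With zero-point energy included we have a 6.1 kcal/mol barrier in electronic energy with zero-point energy above the separated molecules at ωB97M-V/def2-TZVP//B3LYP-D3(BJ)/ma-def2-SVP (with p functions on hydrogen) in a conductor-like polarizable continuum model of dimethyl sulfoxide. The next rung shows a 5.7 kcal/mol barrier in enthalpy above the separated molecules at ωB97M-V/def2-TZVP//B3LYP-D3(BJ)/ma-def2-SVP (with p functions on hydrogen) in a conductor-like polarizable continuum model of dimethyl sulfoxide.

The free energy of activation is the free-energy difference between the saddle point and its reactants, the quantity that enters a rate through transition state theory. The harmonic treatment gives a 19.1 kcal/mol barrier in free energy (harmonic, 1 atm) above the separated molecules at ωB97M-V/def2-TZVP//B3LYP-D3(BJ)/ma-def2-SVP (with p functions on hydrogen) in a conductor-like polarizable continuum model of dimethyl sulfoxide. Treating the low modes after Grimme, we write down a 20.0 kcal/mol barrier in free energy (low modes after Grimme, 1 atm) above the separated molecules at ωB97M-V/def2-TZVP//B3LYP-D3(BJ)/ma-def2-SVP (with p functions on hydrogen) in a conductor-like polarizable continuum model of dimethyl sulfoxide. Changing the standard state in the harmonic treatment yields a 17.2 kcal/mol barrier in free energy (harmonic, 1 M) above the separated molecules at ωB97M-V/def2-TZVP//B3LYP-D3(BJ)/ma-def2-SVP (with p functions on hydrogen) in a conductor-like polarizable continuum model of dimethyl sulfoxide. The same change with the Grimme treatment yields an 18.1 kcal/mol barrier in free energy (low modes after Grimme, 1 M) above the separated molecules at ωB97M-V/def2-TZVP//B3LYP-D3(BJ)/ma-def2-SVP (with p functions on hydrogen) in a conductor-like polarizable continuum model of dimethyl sulfoxide.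

From where do we count, though? The two partners also form a complex at the reactant end of the path, and that minimum is a starting point of its own. Counted from there, we have a 10.9 kcal/mol barrier in electronic energy above the complex of the two partners at ωB97M-V/def2-TZVP//B3LYP-D3(BJ)/ma-def2-SVP (with p functions on hydrogen) in a conductor-like polarizable continuum model of dimethyl sulfoxide. In free energy, that same zero gives a 12.8 kcal/mol barrier in free energy (low modes after Grimme, 1 M) above the complex of the two partners at ωB97M-V/def2-TZVP//B3LYP-D3(BJ)/ma-def2-SVP (with p functions on hydrogen) in a conductor-like polarizable continuum model of dimethyl sulfoxide. As for the distance between the two zeros, counted from the complex of the two partners the barrier in electronic energy at B3LYP-D3(BJ)/ma-def2-SVP (with p functions on hydrogen) in a conductor-like polarizable continuum model of dimethyl sulfoxide is 5.8 kcal/mol higher than counted from the separated molecules. The depth of the complex is no sharp number here: in a double-zeta basis close partners borrow each other's basis functions, and that lowers both the complex and the transition state by a few kcal/mol against the separated molecules.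

Finally, let us see where the step leads. The separate molecules show a -13.4 kcal/mol reaction energy in electronic energy between the separate, relaxed molecules of the two sides at ωB97M-V/def2-TZVP//B3LYP-D3(BJ)/ma-def2-SVP (with p functions on hydrogen) in a conductor-like polarizable continuum model of dimethyl sulfoxide. The blind forecast of -5.0 kcal/mol for the reaction energy in electronic energy between the separate, relaxed molecules of the two sides at ωB97M-V/def2-TZVP//B3LYP-D3(BJ)/ma-def2-SVP (with p functions on hydrogen) in a conductor-like polarizable continuum model of dimethyl sulfoxide came out 8.4 kcal/mol too high. The path's two minima show a -7.3 kcal/mol reaction energy in electronic energy between the minima at the two ends of the path at ωB97M-V/def2-TZVP//B3LYP-D3(BJ)/ma-def2-SVP (with p functions on hydrogen) in a conductor-like polarizable continuum model of dimethyl sulfoxide. Those minima also show a -4.5 kcal/mol reaction energy in electronic energy between the minima at the two ends of the path at B3LYP-D3(BJ)/ma-def2-SVP (with p functions on hydrogen) in a conductor-like polarizable continuum model of dimethyl sulfoxide.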